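A: The forecaster saw the structures, the bonds that change, the level, the medium and what was asked, and it saw no number from the calculation. The step in front of it was this: `C[C@@]1(C(F)(F)F)C[C@@H:7]2[CH:8]=[CH:1][C@H:9]1[C:6](=O)[O:3]2>>O=[C:6]=[O:3].C[C@@]1(C(F)(F)F)C[CH:7]=[CH:8][CH:1]=[CH:9]1`.

B: What class of step is that?

A: As drawn, from left to right, this step is a retro-Diels-Alder loss of carbon dioxide from the bicyclic adduct of a 2-pyrone and an alkene.

B: Walk me through the drawing on the left. What joins what?

A: C7 and C9 are the two bridgeheads, and three bridges of two atoms each run between them. One bridge is the alkene, C8 and C1. Another is the lactone piece, with O3 on C7 and the carbonyl carbon C6 on C9, and O3 joined to C6. The third is a methylene group on C7 and the quaternary carbon on C9, and that quaternary carbon carries the methyl and trifluoromethyl groups.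

B: Which bonds go?

A: Two bonds break, C9-C6 and C7-O3. The bridge of O3 and C6 leaves as carbon dioxide, and the six-membered carbocycle stays behind.

B: And inside the carbocycle, what does the drawing on the right demand?

A: C1-C8 drops to a single bond. C9-C1 and C8-C7 each rise to a double bond, which makes the diene. O3-C6 rises to a double bond in the departing molecule.

B: What did the forecaster make of the climb?

A: The forecaster reasoned that a weak carbon-oxygen bond would ease the barrier. It reasoned that the departing molecule would gain stabilization as it became linear.

B: And the structure at the top?

A: The forecaster pictured both bonds stretched there and guessed a length for each. The forecaster reasoned that a stable linear molecule and a conjugated diene would make the step strongly exothermic. It reasoned that this release would bring the transition state early.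

B: Now the calculation. How high is the barrier?

A: First the convention: unless something else is named, an energy here is an electronic energy at ωB97M-V/def2-TZVP on geometries from B3LYP-D3(BJ)/def2-SVP in the gas phase and a barrier is counted from the reactant at its lowest located minimum. Keeping the structures of the saddle point and of the minima on both sides as B3LYP-D3(BJ)/def2-SVP gave them, the barrier in electronic energy above the reactant at its lowest located minimum in the gas phase is 30.9 kcal/mol at B3LYP-D3(BJ)/def2-SVP, 30.7 kcal/mol at B3LYP/6-31G(d), 28.3 kcal/mol at B3LYP-D3(BJ)/def2-TZVP, 36.1 kcal/mol at PBE0-D3(BJ)/def2-SVP and 37.4 kcal/mol at ωB97M-V/def2-TZVP. The blind forecast of 31.0 kcal/mol for the barrier in electronic energy above the reactant at its lowest located minimum at ωB97M-V/def2-TZVP//B3LYP-D3(BJ)/def2-SVP in the gas phase was 6.4 kcal/mol too low.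

B: Does a solvent continuum shift that barrier?

A: Going from the gas phase to a conductor-like polarizable continuum model of acetonitrile at B3LYP-D3(BJ)/def2-SVP, in electronic energy, lowers the barrier, counted from the reactant at its lowest located minimum, by 2.3 kcal/mol. For the other solvent, going from the gas phase to a conductor-like polarizable continuum model of toluene at B3LYP-D3(BJ)/def2-SVP, in electronic energy, lowers the barrier, counted from the reactant at its lowest located minimum, by 1.2 kcal/mol.

B: Now the two breaking bonds, beginning with the carbon-carbon one.

A: Along the path come C9-C6 measuring 1.53 Å at the reactant end of the path, then C9-C6 measuring 1.78 Å at the transition state. The forecast of 2.20 Å for C9-C6 was 0.42 Å too long.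

B: And the carbon-oxygen bond?

A: Here the optimised structures have C7-O3 measuring 1.45 Å at the reactant end of the path, then C7-O3 measuring 2.21 Å at the transition state. The forecast of 2.05 Å for C7-O3 was 0.16 Å too short.

B: What do the bond orders say at the top?

A: The bond orders are of Wiberg's kind, in the IAO basis and the charges are IAO charges, at B3LYP-D3(BJ)/def2-SVP. The two breaking bonds show a C9-C6 bond order of 0.60 at the transition state and a C7-O3 bond order of 0.26. Around the ring stand a C9-C1 bond order of 1.26, a C8-C7 bond order of 1.44 and a C1-C8 bond order of 1.45. The departing unit has an O3-C6 bond order of 1.51.

B: How do the charges in that unit compare between the two points?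

A: The oxygen has -0.34 e on O3 at the reactant end of the path, then -0.45 e on O3 at the transition state. Its carbon has 0.51 e on C6 at the reactant end of the path, then 0.53 e on C6 at the transition state.

B: How far has each breaking bond come?

A: C9-C6 has covered 36% of the way to its product bond order, while C7-O3 has covered 71% of the way to its product bond order. Along the path the bonds change in one stage, and along the path C9-C6 lags behind C7-O3.

B: And the position of the transition state?

A: The two breaking bonds have made 54% of their change in bond order on average at the transition state. The blind forecast that the transition state would be early does not hold: the transition state is central.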